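`[H]/N=[C:6](\C(=C)N)[C:2]#[N:9]`

Two bonds to deal with. C6-C2 breaks. C6-N9 forms. That is the whole step as drawn.

I look at the starting structure, `[H]/N=[C:6](\C(=C)N)[C:2]#[N:9]`. C6 is the imine carbon. It carries the imine nitrogen with its hydrogen, the vinyl group that bears the amino group, and the cyano group through C2. C2 is triply bonded to N9. N9 is the terminal atom.

Now the product, `[H]/N=[C:6](\C(=C)N)[N+:9]#[C-:2]`. The same two-atom unit is still there, still drawn with a triple bond. But it is attached the other way round. N9 is now on C6 and has a formal positive charge. C2 is the terminal atom and has a formal negative charge. So the cyano group has turned into an isocyano group. Nothing else in the drawing changes. The imine stays, the vinyl group stays, the amino group stays.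

I commit to that: one unit swings round at C6, and C6 trades one partner for the other.

Next, the energies. I need a convention to talk about them. Here energies are given in electronic energy at B3LYP-D3(BJ)/def2-SVP in the gas phase, unless something else is named, and a barrier is counted from the minimum at the reactant end of the path. The saddle point and both minima were optimised at that level; every other level is a single point on those structures.

What do I want to know? How high is the barrier for turning the unit round? What does each of the other levels give for it? And by how much does each differ from the geometry's own level?

I start at home, where the calculation gives a 56.9 kcal/mol barrier in electronic energy above the minimum at the reactant end of the path at B3LYP-D3(BJ)/def2-SVP in the gas phase.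

I go on through the other levels, one name at a time. Next comes a 56.8 kcal/mol barrier in electronic energy above the minimum at the reactant end of the path at B3LYP/def2-SVP//B3LYP-D3(BJ)/def2-SVP in the gas phase.

Then a new name and a new basis set, with a 52.0 kcal/mol barrier in electronic energy above the minimum at the reactant end of the path at M06-2X/def2-TZVP//B3LYP-D3(BJ)/def2-SVP in the gas phase.

The remaining level returns a 51.7 kcal/mol barrier in electronic energy above the minimum at the reactant end of the path at ωB97M-V/def2-TZVP//B3LYP-D3(BJ)/def2-SVP in the gas phase.

Now the reaction energy, in the same sequence. At home the computed value is a reaction energy in electronic energy between the minima at the two ends of the path at B3LYP-D3(BJ)/def2-SVP in the gas phase that comes to 15.5 kcal/mol. The second level has a reaction energy in electronic energy between the minima at the two ends of the path at B3LYP/def2-SVP//B3LYP-D3(BJ)/def2-SVP in the gas phase that comes to 15.8 kcal/mol. The third yields a reaction energy in electronic energy between the minima at the two ends of the path at M06-2X/def2-TZVP//B3LYP-D3(BJ)/def2-SVP in the gas phase that comes to 15.1 kcal/mol. The fourth has a reaction energy in electronic energy between the minima at the two ends of the path at ωB97M-V/def2-TZVP//B3LYP-D3(BJ)/def2-SVP in the gas phase that comes to 15.4 kcal/mol.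

Finally the shifts of the barrier, again level by level. Set against B3LYP-D3(BJ)/def2-SVP, B3LYP/def2-SVP//B3LYP-D3(BJ)/def2-SVP moves the barrier, counted from the minimum at the reactant end of the path, by 0.0 kcal/mol, which counts as about the same, both in electronic energy in the gas phase. Set against B3LYP-D3(BJ)/def2-SVP, M06-2X/def2-TZVP//B3LYP-D3(BJ)/def2-SVP lowers the barrier, counted from the minimum at the reactant end of the path, by 4.9 kcal/mol, both in electronic energy in the gas phase. Set against B3LYP-D3(BJ)/def2-SVP, ωB97M-V/def2-TZVP//B3LYP-D3(BJ)/def2-SVP lowers the barrier, counted from the minimum at the reactant end of the path, by 5.2 kcal/mol, both in electronic energy in the gas phase.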